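`CO[C:2](C)=[C:6]=O.CC(C)(C)[CH:1]=[O:4]`

A methoxy group and a methyl group sit on C2, and a tert-butyl group and one hydrogen sit on C1, in the reaction `CO[C:2](C)=[C:6]=O.CC(C)(C)[CH:1]=[O:4]>>CO[C@:2]1(C)[C:6](=O)[O:4][C@H:1]1C(C)(C)C`. As drawn, from left to right, this step is a [2+2] cycloaddition of a ketene with a carbonyl compound to a beta-lactone. The ketene, `CO[C:2](C)=[C:6]=O`, holds a chain of three atoms joined by two double bonds: C2, C6 and the oxygen on C6. C6 carries these two double bonds and no other substituent. C2 has three neighbours: the oxygen of the methoxy group, the carbon of the methyl group, and C6. Neither C2 nor C6 bears a hydrogen. The aldehyde, `CC(C)(C)[CH:1]=[O:4]`, has C1 doubly bonded to O4, and O4 has no other neighbour. The central carbon of the tert-butyl group, bonded to C1, carries three methyl groups and no hydrogen. Two bonds form between the molecules. C2-C1 joins the substituted end of the ketene to the aldehyde carbon, and C6-O4 joins the central ketene carbon to the aldehyde oxygen. C2-C6 drops to a single bond, and C1-O4 drops to a single bond. The oxygen on C6 stays doubly bonded to it, and none of the bonds to the methoxy, methyl and tert-butyl groups changes. The product, `CO[C@:2]1(C)[C:6](=O)[O:4][C@H:1]1C(C)(C)C`, has a new four-membered ring of C2, C6, O4 and C1. In this ring C6 bears O4 and its carbonyl oxygen, C2 bears the methoxy and methyl groups, and C1 bears the tert-butyl group and the hydrogen. C1 and C2 are stereocentres, each drawn with a defined configuration. B3LYP-D3(BJ)/def2-SVP for energies, geometries and harmonic frequencies alike, ideal gases at 298.15 K and 1 atm each; in this class two molecules meet at the saddle point, and barriers count from the separated molecules. From electronic to Gibbs free energy a barrier adds three changes: zero-point energy, thermal enthalpy, and entropy times minus the temperature. The barrier goes from 18.2 kcal/mol in electronic energy to 33.0 kcal/mol in free energy: by +14.8 kcal/mol. By itself the entropy term is +14.3 kcal/mol: two molecules that moved freely are one unit at the saddle point, and that motion is now vibration. In the 380 reactions counted for this class the median correction is +14.2 kcal/mol, four in five from +13.6 kcal/mol to +15.1 kcal/mol; here it lies inside that range. For a further reaction of the class: its electronic barrier plus 14.2 kcal/mol, margin 0.9 kcal/mol: enough in at least four of five counted reactions. This reaction's own sum, 32.4 kcal/mol, misses the computed 33.0 kcal/mol by 0.6 kcal/mol: inside the margin.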